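`C[C@H](c1ccccc1)n1cncc1[CH:3]=[O:5].[FeH2:4]<-1<-2(<-[C-]#[O+])<-[NH:6](CC[P]2(C(C)C)C(C)C)CC[P:7]1(C(C)C)C(C)C`

Next to the metal sit the hydrides H4a and H4b, on Fe4 of an iron pincer complex whose partner is an aldehyde on an imidazole ring: `C[C@H](c1ccccc1)n1cncc1[CH:3]=[O:5].[FeH2:4]<-1<-2(<-[C-]#[O+])<-[NH:6](CC[P]2(C(C)C)C(C)C)CC[P:7]1(C(C)C)C(C)C>>C[C@H](c1ccccc1)n1cncc1[CH2:3][O-:5].[FeH+:4]<-1<-2(<-[C-]#[O+])<-[NH:6](CC[P:7]2(C(C)C)C(C)C)CC[P]1(C(C)C)C(C)C`. The ligands on Fe4 at the start include carbon monoxide and an amine pincer with two diisopropylphosphino arms. The amine nitrogen N6 carries H6, and the arms end in phosphorus atoms such as P7. The aldehyde group C3-O5 sits on a ring carbon, and a phenylethyl group sits on the neighbouring ring nitrogen. In kind, the step is a hydride transfer from iron to a carbonyl carbon, which gives an ion pair. As the drawing has it, C3-H4b forms, and Fe4-H4b breaks. Energies and structures are those of a neural network potential, OrbMol v2. At the start the two molecules make up one complex. The complex was taken as a singlet throughout.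

The forecaster saw the drawing, the kind of step, the method and a note on the starting form, and no number. The forecaster took H4b, sitting opposite the hydride H4a, as weakly held and strongly hydridic, pushed further by the electron-rich amine and phosphine donors and little relieved by the lone carbon monoxide. It judged that H4a could then stabilise the vacant site on the cationic iron, leaving the metal fragment little to pay. The aldehyde carbon C3 looked moderately electrophilic, tempered a little by the imidazole ring, and the phenylethyl group seemed a minor matter for an outer-sphere transfer. The forecaster saw the key help in H6, which it reasoned hydrogen-bonded to O5, aligned the carbonyl over H4b and stabilised the growing alkoxide, and it expected a low barrier despite the cost of starting charge separation in the gas phase. It judged that this separation carried a penalty, yet reasoned that the tight ion pair, with its strong hydrogen bond and Coulomb attraction, made the step roughly thermoneutral, and it committed to slightly uphill. The forecaster also expected a somewhat early saddle point from the reactive hydride, with H4b still near iron.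

The calculation gives the following geometry. At the transition state C3-H4b stands at 1.59 Å, and at the transition state Fe4-H4b reads 1.66 Å. At the transition state O5···H6 measures 1.80 Å, and at the saddle point N6-H6 measures 1.03 Å. O5-C3 is 1.25 Å in the transition state. On C3-H4b at the saddle point the forecaster said 1.72 Å, which is 0.13 Å too long. For Fe4-H4b at the saddle the guess, 1.66 Å, equals what was computed. At the end H6 is still on N6 and holds O5, and the two ions lie together as a pair. It is not drawn, but at the end H4b is still held by Fe4 as well. No bond lengths are given for the start and the end, as too few were checked. OrbMol v2 approximates ωB97M-V/def2-TZVPD, and a small network taught at that level on like steps corrected the electronic energies. Zero-point energy is left out of the electronic energies, while a hydrogen moves in this step. Barriers count from the starting form, in gas-phase electronic energy. The step has a barrier of 6.2 kcal/mol. A single arrangement and conformer of the partners was followed, and a lower one may exist. The guess for the barrier, 7.0 kcal/mol, lay 0.8 kcal/mol too high. The second minimum sits 3.1 kcal/mol above the first. The ion pair faces 3.1 kcal/mol for the reverse step. For end minus start the forecast came to 2.0 kcal/mol, 1.1 kcal/mol too low.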